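The groups around the reacting atoms can be read straight off the drawing: `CC[C:8]#[C:5][C@@H:4](C)[O:7][S:3]C>>CC[C:8](=[C:5]=[CH:4]C)[S@@:3](C)=[O:7]`. On the left, C8 carries an ethyl group and is joined by a triple bond to C5. C5 is joined to C4, which carries a methyl group and a hydrogen and holds O7. O7 is joined to S3, and S3 carries a methyl group. On the right, the ethyl group is still on C8, the methyl group is still on C4, and S3 keeps its methyl group but now sits on C8.

Those two drawings tell me which bonds must change. The new bond C8-S3 forms and C4-O7 breaks. O7-S3 rises to a double bond, and so does C5-C4. C8-C5 is drawn triple on the left and double on the right. The step drawn here, read from left to right, is a [2,3]-sigmatropic rearrangement of a propargylic sulfenate to an allenyl sulfoxide. At the saddle point, the reacting atoms C8, C5, C4, O7 and S3 form a ring of five atoms.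

As someone who makes molecules, I have two plain questions. How high is the barrier, and how far does that number differ from one level to another? The same goes for the energy between the two ends of the step.

The saddle point and the minima on both sides were optimised at B3LYP-D3(BJ)/def2-SVP, in gas phase; every other level here is a single point on those geometries. Here the level is B3LYP-D3(BJ)/def2-SVP in the gas phase, energies are told in electronic energy and a barrier is measured from the reactant at its lowest located minimum, save where something else is named. The calculation puts the step at a 20.8 kcal/mol barrier above the reactant at its lowest located minimum, in electronic energy at B3LYP-D3(BJ)/def2-SVP in the gas phase. Beside that stands a reaction energy that comes to 6.4 kcal/mol between the reactant and the product, each at its lowest located minimum, in electronic energy at B3LYP-D3(BJ)/def2-SVP in the gas phase.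

Now take the same functional with a second basis set. What does that single point give? The climb comes out as a 19.8 kcal/mol barrier above the reactant at its lowest located minimum, in electronic energy at B3LYP-D3(BJ)/6-31G(d)//B3LYP-D3(BJ)/def2-SVP in the gas phase. The two ends of the step are separated by a reaction energy that comes to 4.1 kcal/mol between the reactant and the product, each at its lowest located minimum, in electronic energy at B3LYP-D3(BJ)/6-31G(d)//B3LYP-D3(BJ)/def2-SVP in the gas phase. From B3LYP-D3(BJ)/def2-SVP to B3LYP-D3(BJ)/6-31G(d)//B3LYP-D3(BJ)/def2-SVP the barrier, counted from the reactant at its lowest located minimum, moves by 1.0 kcal/mol: the two values count as about the same; both barriers are in electronic energy in the gas phase.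

Next, I stay with that basis set and change the functional. Here the climb is a 29.2 kcal/mol barrier above the reactant at its lowest located minimum, in electronic energy at M06-2X/6-31G(d)//B3LYP-D3(BJ)/def2-SVP in the gas phase. Alongside it comes a reaction energy that comes to 10.7 kcal/mol between the reactant and the product, each at its lowest located minimum, in electronic energy at M06-2X/6-31G(d)//B3LYP-D3(BJ)/def2-SVP in the gas phase. From B3LYP-D3(BJ)/def2-SVP to M06-2X/6-31G(d)//B3LYP-D3(BJ)/def2-SVP the barrier, counted from the reactant at its lowest located minimum, rises by 8.4 kcal/mol; both barriers are in electronic energy in the gas phase.

The two remaining levels differ from the earlier ones in functional and basis set alike. What do they give on those same structures? One of them yields a 25.9 kcal/mol barrier above the reactant at its lowest located minimum, in electronic energy at ωB97X-D/6-311+G(d,p)//B3LYP-D3(BJ)/def2-SVP in the gas phase. With it goes a reaction energy that comes to 6.2 kcal/mol between the reactant and the product, each at its lowest located minimum, in electronic energy at ωB97X-D/6-311+G(d,p)//B3LYP-D3(BJ)/def2-SVP in the gas phase. From B3LYP-D3(BJ)/def2-SVP to ωB97X-D/6-311+G(d,p)//B3LYP-D3(BJ)/def2-SVP the barrier, counted from the reactant at its lowest located minimum, rises by 5.1 kcal/mol; both barriers are in electronic energy in the gas phase.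

The other yields a 22.8 kcal/mol barrier above the reactant at its lowest located minimum, in electronic energy at ωB97M-V/def2-TZVP//B3LYP-D3(BJ)/def2-SVP in the gas phase. With that barrier goes a reaction energy that comes to -0.6 kcal/mol between the reactant and the product, each at its lowest located minimum, in electronic energy at ωB97M-V/def2-TZVP//B3LYP-D3(BJ)/def2-SVP in the gas phase. From B3LYP-D3(BJ)/def2-SVP to ωB97M-V/def2-TZVP//B3LYP-D3(BJ)/def2-SVP the barrier, counted from the reactant at its lowest located minimum, rises by 2.0 kcal/mol; both barriers are in electronic energy in the gas phase.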